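Look at the groups on the reacting atoms in this drawing: `COC(=O)[C:6](/[CH:2]=[CH:1]/c1ccncc1)=[N+:8]=[N-:3]>>COC(=O)[C:6]1=[CH:2][C@@H:1](c2ccncc2)[N:3]=[N:8]1`. The step drawn here, read from left to right, is a 1,5-electrocyclisation of a vinyldiazo compound to a 3H-pyrazole. C6 is the diazo carbon: it carries the methyl ester and the alkene. The diazo unit runs from C6 through N8 to N3, with the formal plus charge on N8 and the formal minus charge on N3. The alkene joins C2, next to C6, to C1 by a double bond, and each of these two carbons holds one hydrogen. C1 also carries a pyridine ring, attached through the ring carbon opposite the ring nitrogen. C1, C2, C6, N8 and N3 make an open chain of five atoms, with C1 at one end and N3 at the other. The new bond is C1-N3, which forms between those two ends. C1-C2 and C6-N8 drop to single bonds and C2-C6 rises to a double bond. The product holds a new five-membered ring of these atoms and no formal charges. C1 is now a stereocentre bearing one hydrogen, the pyridine ring, C2 and N3, and C6 is a ring carbon bearing the ester. Both barriers are electronic energies in the gas phase, counted from the reactant at its lowest located minimum, on geometries from B3LYP-D3(BJ)/def2-SVP. From M06-2X/def2-TZVP to ωB97M-V/def2-TZVP this step's barrier goes from 31.7 kcal/mol to 28.4 kcal/mol: by -3.3 kcal/mol. That move has a median of -3.4 kcal/mol in its class (65 steps computed alike) and runs from -3.8 kcal/mol to -3.0 kcal/mol in eight of ten: this step lies inside that span. For a next step of this class computed alike: add the class's median to the barrier at M06-2X/def2-TZVP and allow for 0.4 kcal/mol: in eight of ten or more of these steps the sum lay that near the barrier at ωB97M-V/def2-TZVP. Taken as it is, this step's barrier at M06-2X/def2-TZVP misses the one at ωB97M-V/def2-TZVP by 3.3 kcal/mol; with the median added it reads 28.3 kcal/mol and misses by 0.1 kcal/mol: within the allowance. The 65 steps counted include this step.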